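I start with the drawing, nothing else. Here is the step: `C[N:2]=[N+:1]=[N-:4].COC(=O)C[C:6]#[CH:8]>>COC(=O)C[c:6]1[n:4][n:1][n:2](C)[cH:8]1`

The left partner carries a methyl group on N2. N1 stands in the middle of the nitrogen chain with a formal plus charge. N4 stands at the open end with a formal minus charge. The right partner has a carbon-carbon triple bond between C6 and C8. C8 is the terminal carbon and bears one hydrogen. C6 bears a methylene group, and that methylene carries the ester group.

Now the right side. N2 is bonded to C8, and N4 is bonded to C6, so two bonds form: N2-C8 and N4-C6. N2, N1, N4, C6 and C8 now stand in one ring. The methyl group stays on N2. The hydrogen stays on C8. The methylene group stays on C6.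

As drawn, from left to right, this step is a 1,3-dipolar cycloaddition of an azide to an alkyne.

So I know which bonds are new. What is open? How high is the saddle point above the two molecules? How far does that number differ from one level to the next? And what happens to the reaction energy?

I settle the structures before any energy. The saddle point and the minima on both sides were optimised at B3LYP-D3(BJ)/def2-SVP. Every other level here is a single point on those structures.

Unless something else is named, an energy here is an electronic energy at B3LYP-D3(BJ)/def2-SVP in the gas phase and a barrier is counted from the separated molecules.

I begin with the level of the geometry. The calculation finds a 14.2 kcal/mol barrier in electronic energy above the separated molecules at B3LYP-D3(BJ)/def2-SVP in the gas phase. For the whole step it has a reaction energy that comes to -78.4 kcal/mol in electronic energy between the separate, relaxed molecules of the two sides at B3LYP-D3(BJ)/def2-SVP in the gas phase.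

Next I keep the basis set and swap the functional. This single point brings a 13.9 kcal/mol barrier in electronic energy above the separated molecules at PBE0-D3(BJ)/def2-SVP//B3LYP-D3(BJ)/def2-SVP in the gas phase. The two sides of the step stand at a reaction energy that comes to -88.0 kcal/mol in electronic energy between the separate, relaxed molecules of the two sides at PBE0-D3(BJ)/def2-SVP//B3LYP-D3(BJ)/def2-SVP in the gas phase. Going from B3LYP-D3(BJ)/def2-SVP to PBE0-D3(BJ)/def2-SVP//B3LYP-D3(BJ)/def2-SVP, in electronic energy in the gas phase, moves the barrier, counted from the separated molecules, by 0.3 kcal/mol: the two values count as about the same.

I stay on that basis set for one more functional. Now I have an 18.1 kcal/mol barrier in electronic energy above the separated molecules at ωB97X-D/def2-SVP//B3LYP-D3(BJ)/def2-SVP in the gas phase. The step as a whole comes out with a reaction energy that comes to -85.2 kcal/mol in electronic energy between the separate, relaxed molecules of the two sides at ωB97X-D/def2-SVP//B3LYP-D3(BJ)/def2-SVP in the gas phase. Going from B3LYP-D3(BJ)/def2-SVP to ωB97X-D/def2-SVP//B3LYP-D3(BJ)/def2-SVP, in electronic energy in the gas phase, raises the barrier, counted from the separated molecules, by 3.9 kcal/mol.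

One level remains, and there the functional and the basis set both differ. I note a 19.6 kcal/mol barrier in electronic energy above the separated molecules at M06-2X/6-311+G(d,p)//B3LYP-D3(BJ)/def2-SVP in the gas phase. Beside it stands a reaction energy that comes to -78.0 kcal/mol in electronic energy between the separate, relaxed molecules of the two sides at M06-2X/6-311+G(d,p)//B3LYP-D3(BJ)/def2-SVP in the gas phase. Going from B3LYP-D3(BJ)/def2-SVP to M06-2X/6-311+G(d,p)//B3LYP-D3(BJ)/def2-SVP, in electronic energy in the gas phase, raises the barrier, counted from the separated molecules, by 5.4 kcal/mol.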